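Notes on `O=[C:1]=[CH:4]Cl` plus `C[CH:3]=[O:5]`. Chlorine sits on C4, and C4 is doubly bonded to C1, which carries the ketene oxygen. A methyl group sits on C3, and C3 is doubly bonded to O5. C4-C3 forms and C1-O5 forms. C4-C1 drops to a single bond, and C3-O5 drops to a single bond. The product `C[C@H]1OC(=O)[C@H]1Cl` has a four-membered ring with one ring oxygen, with chlorine and methyl on neighbouring ring carbons.

From the structures one would expect C1 to be strongly electrophilic, and the chlorine on C4 should make it more so. The forecaster reasoned that O5 would be the nucleophile and that the methyl group on C3 would slightly help its donor ability. It reasoned that the oxygen lone pair would reach the empty orbital of the ketene efficiently. For the reaction energy, trading two pi bonds for two sigma bonds should be strongly favourable. The forecaster argued that the four-membered ring would claw back a share of that. A high-energy ketene should still leave the overall step clearly exothermic.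

Energies are given in electronic energy at ωB97M-V/def2-TZVP//B3LYP-D3(BJ)/def2-SVP in the gas phase, unless something else is named, and a barrier is counted from the separated molecules. The saddle point of this step sits at a barrier of 18.3 kcal/mol in electronic energy above the separated molecules at ωB97M-V/def2-TZVP//B3LYP-D3(BJ)/def2-SVP in the gas phase. The blind forecast of 26.0 kcal/mol for the barrier in electronic energy above the separated molecules at ωB97M-V/def2-TZVP//B3LYP-D3(BJ)/def2-SVP in the gas phase came out 7.7 kcal/mol too high. Across the whole step, the calculation has a -38.1 kcal/mol reaction energy in electronic energy between the separate, relaxed molecules of the two sides at ωB97M-V/def2-TZVP//B3LYP-D3(BJ)/def2-SVP in the gas phase. The blind forecast of -24.0 kcal/mol for the reaction energy in electronic energy between the separate, relaxed molecules of the two sides at ωB97M-V/def2-TZVP//B3LYP-D3(BJ)/def2-SVP in the gas phase came out 14.1 kcal/mol too high.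

Now keep the saddle point and change the kind of energy. Zero-point energy is the vibrational energy that a molecule keeps even in its lowest state. Counting that term gives a barrier of 20.1 kcal/mol in electronic energy with zero-point energy above the separated molecules at ωB97M-V/def2-TZVP//B3LYP-D3(BJ)/def2-SVP in the gas phase. Going from electronic energy to electronic energy with zero-point energy at B3LYP-D3(BJ)/def2-SVP in the gas phase raises the barrier, counted from the separated molecules, by 1.8 kcal/mol. Enthalpy is the next kind, with a barrier of 19.2 kcal/mol in enthalpy above the separated molecules at ωB97M-V/def2-TZVP//B3LYP-D3(BJ)/def2-SVP in the gas phase. Going from electronic energy to enthalpy at B3LYP-D3(BJ)/def2-SVP in the gas phase moves the barrier, counted from the separated molecules, by 0.9 kcal/mol, which counts as about the same. Free energy comes next, as a barrier of 32.4 kcal/mol in free energy (harmonic, 1 atm) above the separated molecules at ωB97M-V/def2-TZVP//B3LYP-D3(BJ)/def2-SVP in the gas phase. Going from electronic energy to free energy (harmonic, 1 atm) at B3LYP-D3(BJ)/def2-SVP in the gas phase raises the barrier, counted from the separated molecules, by 14.1 kcal/mol. Treating the low modes gives a barrier of 32.5 kcal/mol in free energy (low modes after Grimme, 1 atm) above the separated molecules at ωB97M-V/def2-TZVP//B3LYP-D3(BJ)/def2-SVP in the gas phase. Going from electronic energy to free energy (low modes after Grimme, 1 atm) at B3LYP-D3(BJ)/def2-SVP in the gas phase raises the barrier, counted from the separated molecules, by 14.2 kcal/mol. The standard state is the last switch, and it gives a barrier of 30.5 kcal/mol in free energy (harmonic, 1 M) above the separated molecules at ωB97M-V/def2-TZVP//B3LYP-D3(BJ)/def2-SVP in the gas phase. With the low modes treated as well, the entry is a barrier of 30.6 kcal/mol in free energy (low modes after Grimme, 1 M) above the separated molecules at ωB97M-V/def2-TZVP//B3LYP-D3(BJ)/def2-SVP in the gas phase.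

Back to bare electronic energy, and on to the level of theory. With the saddle point and the minima on both sides kept as optimised at B3LYP-D3(BJ)/def2-SVP, the barrier in electronic energy above the separated molecules in the gas phase comes to 14.2 kcal/mol at B3LYP-D3(BJ)/def2-SVP, 13.6 kcal/mol at PBE0-D3(BJ)/def2-TZVP, 20.1 kcal/mol at ωB97X-D/6-311+G(d,p), 20.3 kcal/mol at ωB97X-D/def2-TZVP and 18.3 kcal/mol at ωB97M-V/def2-TZVP. Each change can be set against the level of the geometry. In electronic energy in the gas phase, the change from B3LYP-D3(BJ)/def2-SVP to PBE0-D3(BJ)/def2-TZVP//B3LYP-D3(BJ)/def2-SVP moves the barrier, counted from the separated molecules, by 0.5 kcal/mol, which counts as about the same. Then, in electronic energy in the gas phase, the change from B3LYP-D3(BJ)/def2-SVP to ωB97X-D/6-311+G(d,p)//B3LYP-D3(BJ)/def2-SVP raises the barrier, counted from the separated molecules, by 5.9 kcal/mol. The last comparison of this kind: in electronic energy in the gas phase, the change from B3LYP-D3(BJ)/def2-SVP to ωB97X-D/def2-TZVP//B3LYP-D3(BJ)/def2-SVP raises the barrier, counted from the separated molecules, by 6.1 kcal/mol.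

Solvent goes at the end of these notes. Going from the gas phase to a conductor-like polarizable continuum model of toluene at B3LYP-D3(BJ)/def2-SVP, in electronic energy, moves the barrier, counted from the separated molecules, by 0.3 kcal/mol, which counts as about the same. Going from the gas phase to the SMD (solvation model based on density) continuum model of toluene at B3LYP-D3(BJ)/def2-SVP, in electronic energy, moves the barrier, counted from the separated molecules, by 0.3 kcal/mol, which counts as about the same. Going from the gas phase to a conductor-like polarizable continuum model of acetonitrile at B3LYP-D3(BJ)/def2-SVP, in electronic energy, moves the barrier, counted from the separated molecules, by 0.4 kcal/mol, which counts as about the same. Going from the gas phase to the SMD (solvation model based on density) continuum model of acetonitrile at B3LYP-D3(BJ)/def2-SVP, in electronic energy, moves the barrier, counted from the separated molecules, by 0.7 kcal/mol, which counts as about the same.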